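Which bonds have to be made and broken, by atom label, in `COC(=O)c1ccc([C:4](C)=[O+:3][BH3-:8])cc1>>COC(=O)c1ccc([C@H:4](C)[O:3][BH2:8])cc1`?

The step drawn here, read from left to right, is a hydride shift from boron to carbon in the Lewis adduct of a borane and a carbonyl compound.

H8-C4 forms and B8-H8 breaks. C4-O3, drawn as a double bond on the left, drops to a single bond on the right.

What is the molecule on the left? It is the adduct of borane with a methyl aryl ketone, neutral overall. Boron B8 carries three hydrogens, H8 among them, and a formal negative charge. B8 is bonded to O3, which carries a formal positive charge. Carbon C4 has three partners: O3, a methyl group and a benzene ring. That ring bears a methyl ester group para to C4.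

What is the molecule on the right? It is an alkoxyborane with no formal charges. B8 has three partners, two hydrogens and O3, and O3 links B8 to C4. C4 has four different partners: the former H8, O3, the methyl group and the ring. It is a stereocentre, drawn with one defined configuration.

Electronic energies in the gas phase are used throughout; only the level of the energy changes: the geometries are those of B3LYP-D3(BJ)/def2-SVP; a reaction energy is the difference between the reactant and the product, each at its lowest located minimum.

From M06-2X/def2-TZVP to ωB97M-V/def2-TZVP this step's reaction energy goes from -34.1 kcal/mol to -32.2 kcal/mol: a shift of +1.9 kcal/mol.

Among the 253 steps counted for this class, the shift has a median of +2.2 kcal/mol, eight of ten from +1.8 kcal/mol to +2.6 kcal/mol; among those counted, this step lies inside that span.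

Given a further step of the class, the estimate of the reaction energy at ωB97M-V/def2-TZVP is the value at M06-2X/def2-TZVP plus 2.2 kcal/mol; the margin is 0.4 kcal/mol (how far the span above reaches from its median); what the margin covers is the shift's spread among the counted steps, not the error of either level.

Applied to this step, the rule turns -34.1 kcal/mol into -31.9 kcal/mol (plus 2.2 kcal/mol); the value computed at ωB97M-V/def2-TZVP is -32.2 kcal/mol, a gap of 0.3 kcal/mol, inside the margin.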